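`C[C@:5]12[C@@H](C(N)=O)C[C@H:4]([CH:2]=[N:3]1)[N:9]=[N:7]2>>C[C:5]1=[N:3][CH:2]=[CH:4]C[C@@H]1C(N)=O.[N:9]#[N:7]`

`C[C@@:5]12CC[C@@H:4]([CH:2]=[N:3]1)[N:9]=[N:7]2>>C[C:5]1=[N:3][CH:2]=[CH:4]CC1.[N:9]#[N:7]`

One class holds both reactions shown: taken from left to right as drawn, either one is a retro-Diels-Alder loss of dinitrogen from the bridged adduct of an azine and an alkene or allene.

The carbamoyl member and the hydrogen member share one cage and one set of bond changes. On the left-hand side of each stands one bridged molecule, with C5, which carries a methyl group, and C4 as its bridgeheads. Three bridges of two atoms each join them: N7 and N9 doubly bonded to each other, C2 and N3 doubly bonded to each other, and two saturated carbons. On the right-hand side of each stand two molecules: dinitrogen and a six-membered ring with one nitrogen in it. C5-N7 breaks. N9-C4 breaks. N7-N9 rises to a triple bond. C5-N3 rises to a double bond. C4-C2 rises to a double bond. C2-N3 drops to a single bond. The one changed group stands on the saturated bridge: the carbamoyl member has a carbamoyl group on the bridge carbon bonded to C5, and the hydrogen member has a hydrogen atom in that place. On both sides of the reaction, that carbon is next to C5, and a methylene carbon lies between it and C4.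

The same structures, those optimised at B3LYP-D3(BJ)/def2-SVP, are used at both levels; two reaction energies within 1.0 kcal/mol of each other are too close to call; otherwise the more negative one is named as the lower; only the level changes; the reaction energies stay electronic and in the gas phase; both reaction energies are defined alike: the difference between the separate, relaxed molecules of the two sides, with the left-hand side subtracted. For the reaction energy at M06-2X/def2-TZVP the calculation returns -37.4 kcal/mol for the carbamoyl member and -36.3 kcal/mol for the hydrogen member; the difference comes to 1.1 kcal/mol, and the lower value belongs to the carbamoyl member. At ωB97M-V/def2-TZVP the carbamoyl member shows a reaction energy of -35.3 kcal/mol, the hydrogen member one of -34.3 kcal/mol; with a difference of 1.0 kcal/mol no lower member is named. Subtracting the carbamoyl member's reaction energy from the hydrogen member's gives the energy of a formal exchange: the hydrogen member's reaction forwards, the carbamoyl member's backwards. The step from M06-2X/def2-TZVP to ωB97M-V/def2-TZVP changes the reaction energy of the carbamoyl member by +2.1 kcal/mol and that of the hydrogen member by +2.0 kcal/mol; the difference reads +1.1 kcal/mol at M06-2X/def2-TZVP and +1.0 kcal/mol at ωB97M-V/def2-TZVP and so changes by 0.1 kcal/mol. For this class the count runs over 416 pairs, which draw on 385 reactions: 0.2 kcal/mol is the median size of a difference's change, 2.0 kcal/mol that of a reaction energy's shift; in eight pairs out of ten the change is 0.3 kcal/mol or less; for the 201 pairs that can be ranked at M06-2X/def2-TZVP, the ranking at ωB97M-V/def2-TZVP is the same in 183, reversed in none and too close to call in 18; the pairs counted for the class include this pair. If a further pair from the class is to be judged, no correction is applied: the difference at M06-2X/def2-TZVP is taken over at ωB97M-V/def2-TZVP, and eight times out of ten that misses by 0.3 kcal/mol or less; the ranking is kept in 183 of 201 ranked pairs; one reaction energy alone shifts by 2.0 kcal/mol in the median, at least double the 0.2 kcal/mol of a difference; agreement between the two settings is counted; the accuracy of either level is a separate matter. Carried over unchanged, this pair's difference would be off by 0.1 kcal/mol, within the 0.3 kcal/mol allowed; at M06-2X/def2-TZVP the lower reaction energy belongs to the carbamoyl member; at ωB97M-V/def2-TZVP the call is too close.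

How often such an estimate holds was counted on some computed cases of the class; for further cases it may hold less often.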